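`O=[C:5]=[CH:1]F.CC(C)(C)[CH:4]=[O:6]>>CC(C)(C)[C@H:4]1[C@H:1](F)[C:5](=O)[O:6]1`

`C[CH:1]=[C:5]=O.CC(C)(C)[CH:4]=[O:6]>>CC(C)(C)[C@@H:4]1[C@@H:1](C)[C:5](=O)[O:6]1`

Taken from left to right as drawn, each of the two reactions is a [2+2] cycloaddition of a ketene with a carbonyl compound to a beta-lactone.

The fluoro member and the methyl member share one partner on the left-hand side: an aldehyde with a tert-butyl group on its carbonyl carbon C4, and O6 as its carbonyl oxygen. The other partner on the left is a ketene. Its central carbon C5 carries the ketene oxygen and is double-bonded to C1, and C1 carries one hydrogen and the group that varies. The right-hand side of each reaction is a single molecule, a beta-lactone with a ring of four atoms. Going round that ring, the atoms are C1, C4, O6 and C5, and the ketene oxygen now stands on C5 as a carbonyl oxygen. Two new bonds appear on the right-hand side: C1-C4 forms between the two partners, and C5-O6 closes the ring. No bond is gone entirely, but C1-C5 drops to a single bond and C4-O6 drops to a single bond. The one group changed is the one on C1: a fluorine atom in the fluoro member, a methyl group in the methyl member. On both sides of the reaction it sits directly on C1, an atom whose bonds change.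

What is compared throughout is the electronic reaction energy in the gas phase; lower means further towards the negative; at 1.0 kcal/mol or less apart, two reaction energies are too close to call; either member's reaction energy is a difference between the separate, relaxed molecules of the two sides: right-hand side less left-hand side; the four numbers rest on the structures optimised at B3LYP-D3(BJ)/def2-SVP.

At B3LYP/def2-SVP the reaction energy of the fluoro member is -39.2 kcal/mol and that of the methyl member -27.8 kcal/mol; the difference comes to 11.4 kcal/mol, and the lower value belongs to the fluoro member.

At B3LYP-D3(BJ)/def2-SVP the fluoro member shows a reaction energy of -44.2 kcal/mol, the methyl member one of -33.9 kcal/mol; the difference comes to 10.3 kcal/mol, and the lower value belongs to the fluoro member.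

The methyl member's reaction energy less the fluoro member's equals the energy of an exchange on paper, in which the methyl member's reaction runs forwards and the fluoro member's backwards.

As the level changes, the fluoro member's reaction energy shifts by -5.0 kcal/mol, the methyl member's by -6.1 kcal/mol: the difference goes from +11.4 kcal/mol to +10.3 kcal/mol, a change of 1.1 kcal/mol.

In this class, where 461 pairs of 357 reactions are counted, signs aside, the median is 5.4 kcal/mol for a reaction energy's shift and 0.9 kcal/mol for a difference's change, and 1.5 kcal/mol bounds the change in eight pairs out of ten; a lower member can be named at B3LYP/def2-SVP in 396 pairs: at B3LYP-D3(BJ)/def2-SVP the same member is lower in 379, the other in none, and the call is too close in 17; this pair is one of the pairs counted for the class.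

If a further pair from the class is to be judged, the difference at B3LYP-D3(BJ)/def2-SVP can be put equal to the one at B3LYP/def2-SVP, a rule that is off by 1.5 kcal/mol or less eight times out of ten; the ranking is kept in 379 of 396 ranked pairs; one reaction energy alone shifts by 5.4 kcal/mol in the median, at least double the 0.9 kcal/mol of a difference; agreement between the two settings is counted; the accuracy of either level is a separate matter.

Carried over unchanged, this pair's difference would be off by 1.1 kcal/mol, within the 1.5 kcal/mol allowed; and the fluoro member keeps the lower reaction energy from B3LYP/def2-SVP to B3LYP-D3(BJ)/def2-SVP.

How often such an estimate holds was counted on some computed cases of the class; for further cases it may hold less often.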